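`CC(=O)[CH:7]=[N+:6]=[N-:4].CC(C)[C:1]#[CH:5]>>CC(=O)[C@H:7]1[N:6]=[N:4][C:1](C(C)C)=[CH:5]1`

`CC[CH:7]=[N+:6]=[N-:4].CC(C)[C:1]#[CH:5]>>CC[C@H:7]1[N:6]=[N:4][C:1](C(C)C)=[CH:5]1`

Read from left to right, both reactions drawn here are of one class: each is a 1,3-dipolar cycloaddition of a diazo compound to an alkyne.

The single change between the two structures is the group on C7: the acetyl member carries an acetyl group there, bonded through its carbonyl carbon, and the ethyl member carries an ethyl group, bonded through its methylene carbon. Each diazo compound is a chain of C7, N6 and N4, with a formal positive charge on N6 and a formal negative charge on N4; C7 also bears one hydrogen. The partner in both reactions is a terminal alkyne: C1 bears an isopropyl group, and C5 bears a hydrogen. Two bonds form, C7-C5 and N4-C1, and no bond breaks as drawn. C7-N6 drops to a single bond, and C5-C1 drops to a double bond; N6-N4 is drawn as a double bond on both sides of the arrow. The varied group stands directly on C7, an atom that gains a bond. Each product is a ring of five atoms, running C7, N6, N4, C1, C5, with no formal charges. C7 is its one saturated ring atom and keeps its hydrogen and its group, and the isopropyl group stays on C1.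

The barriers are given in electronic energy, in the gas phase; the geometries come from B3LYP-D3(BJ)/def2-SVP for both levels; no lower barrier is named where the two lie within 1.0 kcal/mol; the two barriers have the same kind of zero: the separated molecules.

At M06-2X/def2-TZVP the calculation gives 19.9 kcal/mol for the acetyl member and 15.3 kcal/mol for the ethyl member, a gap of 4.6 kcal/mol with the ethyl member as the lower.

The acetyl member comes to a barrier of 18.0 kcal/mol at ωB97M-V/def2-TZVP, the ethyl member to one of 13.9 kcal/mol; the ethyl member's is the lower by 4.1 kcal/mol.

The acetyl member's barrier moves by -1.9 kcal/mol from M06-2X/def2-TZVP to ωB97M-V/def2-TZVP, the ethyl member's by -1.4 kcal/mol; the gap, the ethyl member's barrier less the acetyl member's, goes from -4.6 kcal/mol to -4.1 kcal/mol: a move of 0.5 kcal/mol.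

Over 329 counted pairs, made of 315 reactions of this class, a gap moves by 0.2 kcal/mol in the median where a barrier moves by 1.7 kcal/mol (sizes alone), and by 0.5 kcal/mol or less in eight pairs of ten; counted over the 252 pairs whose gap is called at M06-2X/def2-TZVP: the same order at ωB97M-V/def2-TZVP in 239, the other order in none, too close to call in 13; this pair is among those counted.

With a further pair of the class in view, the gap at M06-2X/def2-TZVP carries over to ωB97M-V/def2-TZVP as it is, within 0.5 kcal/mol in eight cases of ten; the barriers themselves move at least twice as far: 1.7 kcal/mol in the median against 0.2 kcal/mol; the 0.5 kcal/mol comes from the spread of the gaps' moves and says nothing of the error of either level.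

This pair's gap moves by 0.5 kcal/mol, within the allowance of 0.5 kcal/mol; and the order stands: the lower barrier is the ethyl member's at M06-2X/def2-TZVP and at ωB97M-V/def2-TZVP.

How often such an estimate holds was counted on some computed cases of the class; for further cases it may hold less often.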